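The step is drawn here: `[Au+:2]<-1(<-[C:4](C)#[C:1]1c1cc(c(cc1[NH2:3])C(c1ccc(cc1)Cl)=O)N1CC[C@@H](C)[C@H](C)C1)<-[P:5](C)(C)C>>[Au:2]([C:1]1=[C:4]([NH2+:3]c2cc(C(=O)c3ccc(cc3)Cl)c(cc12)N1C[C@@H](C)[C@H](C)CC1)C)<-[P:5](C)(C)C`. As the drawing has it, C4-N3 forms while Au2-C4 breaks. What happens here is the attack of an ortho heteroatom on an aryl alkyne bound to gold. Arrows in the drawing mark atoms through which ligands lend electrons to the metal, and neighbouring carbons with arrows are held side-on as one unit. At the start, Au2 sits on the alkyne C1-C4, whose C4 carries a methyl group and whose C1 carries an aryl ring. The ligands on Au2 at the start include trimethylphosphine. Structures and energies stem from the neural network potential OrbMol v2. The system is a cation with one charge, taken without a counterion. This is a single step of the cycle, from a complex treated as already formed. The aryl ring holds the amino nitrogen N3 on the carbon next to the one bearing C1, a dimethylpiperidine nitrogen para to N3, and a chlorophenyl ketone meta to N3. In the end structure, N3, C4 and C1 belong to a new ring fused to the aryl ring, and Au2 stays on C1.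

The forecaster had the drawing, the kind of step, the method and a note on the starting form, and no number. It reasoned that the cationic gold held the alkyne side-on and activated it well, even with the strong phosphine donor opposite softening the metal, and that gold had to slip toward C1 as N3 attacked C4, a slip favoured by positive charge developing at the methyl-bearing C4. The piperidine nitrogen, para to N3, was taken to push electron density into the aniline and support the growing ammonium, while the aryl ketone, meta to N3, did little to weaken the nucleophile and, para to the ring carbon bearing the alkyne, perhaps sharpened the alkyne's electrophilicity. The main cost was judged geometric: forming the ring with both alkyne carbons inside it meant bending the alkyne and turning the electrons of N3 away from the aryl ring, which pointed to a moderate barrier. The product gained a strong gold-carbon sigma bond and a new carbon-nitrogen bond, yet it kept an ammonium with no base and had lost the donation from N3 into the aryl ring, which suggested only moderate exothermicity. The saddle was pictured as early to middling, with Au2-C4 already pulled well beyond its bound length as gold slipped to C1.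

OrbMol v2 approximates ωB97M-V/def2-TZVPD; a small network trained at this level on like steps corrected its electronic energies. Zero-point energy is left out of the electronic energies. Gas-phase electronic energy is meant, measured from the starting minimum. The step has a barrier that comes to 10.2 kcal/mol. A single starting conformer lies behind the barrier. The forecast of 15.0 kcal/mol for the barrier came out 4.8 kcal/mol too high. The step ends 12.7 kcal/mol below its start. The guess for the end minus the start, -8.0 kcal/mol, was 4.7 kcal/mol too high. The product form sits behind a return barrier of 22.9 kcal/mol. C4-N3 is 2.37 Å in the transition state and 1.52 Å in the product form. For C4-N3 in the transition structure the guess stood at 2.02 Å, 0.35 Å too short. At the saddle point Au2-C4 is 2.71 Å; it is 2.27 Å in the reactant form and 3.06 Å in the product form. For Au2-C4 at the transition state the forecast came to 2.72 Å, 0.01 Å too long. Au2-C1 moves from 2.33 Å through 2.11 Å at the saddle to 2.07 Å. C1-C4 runs from 1.23 Å in the reactant form to 1.25 Å in the transition state and to 1.33 Å in the product form. At the transition state the angle Au2-C1-C4 comes to 104°; it is 72° in the reactant form and 127° in the product form. Au2-P5 is 2.30 Å in the transition state, against 2.29 Å in the reactant form and 2.31 Å in the product form. The angle P5-Au2-C1 moves from 176° in the transition state to 179° in the product form.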